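`C[C@@H]1[C@@H](C(=O)N(C)C)[C@H:4]2[N:9]=[N:7][C@@H:1]1[CH:2]=[N:3]2`

The drawn step places one hydrogen on each of the reacting carbons C1 and C4, a methyl group on the ring carbon bonded to C1, and a dimethylamide group on the ring carbon bonded to C4: `C[C@@H]1[C@@H](C(=O)N(C)C)[C@H:4]2[N:9]=[N:7][C@@H:1]1[CH:2]=[N:3]2>>C[C@@H]1[C@@H](C(=O)N(C)C)[CH:4]=[N:3][CH:2]=[CH:1]1.[N:7]#[N:9]`. The step drawn here, read from left to right, is a retro-Diels-Alder loss of dinitrogen from the bridged adduct of an azine and an alkene or allene. The reactant is a bicycle with three bridges of two atoms each between its two bridgehead carbons. Its bridges are a pair of doubly bonded nitrogens, a carbon doubly bonded to a nitrogen, and the two saturated carbons that carry the methyl and dimethylamide groups. The carbon-nitrogen bridge joins C1 through C2 and C4 through N3, and the nitrogen bridge joins C1 through N7 and C4 through N9. Two bonds break, C1-N7 and N9-C4, and the two nitrogens leave as one molecule, dinitrogen, in which N7-N9 rises to a triple bond. No new bond joins atoms that were apart in the reactant. C1-C2 rises to a double bond, C4-N3 rises to a double bond, and N3-C2 drops to a single bond. The other product is a single six-membered ring holding one nitrogen atom and two double bonds. The level is B3LYP-D3(BJ)/def2-SVP in the gas phase, for geometries and harmonic frequencies too; a reaction energy here is the product side's energy less the reactant side's, taken between the separate, relaxed molecules of the two sides; in this class one molecule becomes two. This step has an electronic reaction energy of -30.5 kcal/mol; with zero-point energy it stands at -35.0 kcal/mol: a correction of -4.5 kcal/mol. Every vibration keeps some energy even at absolute zero, its zero-point energy; two molecules made from one have fewer vibrations together than the one had. Whatever the class, over 8,144 computed steps in which one molecule becomes two, the largest with 24 non-hydrogen atoms, the middle one of the corrections is -3.8 kcal/mol; four in five stay between -5.0 kcal/mol and -2.4 kcal/mol; so a step of no known class is estimated by its electronic reaction energy less 3.8 kcal/mol, with 1.4 kcal/mol as the margin. Narrowed to this class (538 counted steps) the median correction is -4.1 kcal/mol and four in five fall between -4.4 kcal/mol and -3.8 kcal/mol; this step's own correction lies under that range. To estimate the reaction energy with zero-point energy of a further step of this class, take 4.1 kcal/mol off its electronic reaction energy and allow 0.3 kcal/mol, as far as that range reaches from the median; it is the correction's spread that the margin measures: how accurate the reaction energy is at this level is another matter. For this step the coarser estimate is -34.3 kcal/mol, the computed value -35.0 kcal/mol: 0.7 kcal/mol away, inside the coarser rule's margin of 1.4 kcal/mol. Worked with the class's median, -30.5 kcal/mol less 4.1 kcal/mol comes to -34.6 kcal/mol, 0.4 kcal/mol from the computed -35.0 kcal/mol, outside the class's margin of 0.3 kcal/mol; on this step the class's rule is the closer of the two.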